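`C[N:2]=[N+:8]=[N-:5].C/[CH:6]=[CH:7]/[N+](=O)[O-]`

Five atoms make up the ring in which the bonds change: N2, N8 and N5 from the azide, C6 and C7 from the alkene. The reaction as drawn is `C[N:2]=[N+:8]=[N-:5].C/[CH:6]=[CH:7]/[N+](=O)[O-]>>C[N:2]1[N:8]=[N:5][C@@H:7]([N+](=O)[O-])[C@@H:6]1C`. The step drawn here, read from left to right, is a 1,3-dipolar cycloaddition of an azide to an alkene.

On the left side, the azide is a chain of three nitrogens. N2 carries a methyl group and is joined to the central N8, which bears a formal positive charge; N8 is joined in turn to the terminal N5, which bears a formal negative charge. In the alkene, C6 carries a methyl group and C7 carries the nitro group. On the right side, the five atoms form a closed ring, and N2, N8 and N5 bear no formal charge there. The nitro group keeps its own formal charges on both sides.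

Two bonds form, N2-C6 and N5-C7. The pairing as drawn joins the methyl-bearing N2 to the methyl-bearing C6, and N5 to the nitro-bearing C7. The drawn structures demand two further changes: C6-C7 drops to a single bond, and N2-N8 drops to a single bond. Both C6 and C7 carry a hydrogen and become stereocentres in the product. What the drawings leave open are the energies and the distances along the way.

Two conventions apply to all the numbers that come next. Here the level is B3LYP-D3(BJ)/def2-SVP in the gas phase, energies are told in electronic energy and a barrier is measured from the complex of the two partners, save where something else is named. The charges are IAO charges and the bond orders are of Wiberg's kind, in the IAO basis.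

The atoms to watch are the two pairs that must bond, N2 with C6 and N5 with C7. For these two pairs, the point at 1% of the stretch of the path in which the bonds change has an electronic energy at B3LYP-D3(BJ)/def2-SVP in the gas phase of 7.7 kcal/mol above the complex of the two partners, with 2.45 Å for N2-C6 (bond order 0.08), 2.67 Å for N5-C7 (0.04).

Where does the transition state lie? The transition state comes at 43% of the stretch of the path in which the bonds change. How far have the bond changes come there? Judged by how far the bond changes have come at the transition state, 36% on average (under 40% early, over 60% late), the transition state is early; the per cent of the stretch says where it lies on the way, which is another measure. How high does the saddle point stand? In the calculation it carries a 17.7 kcal/mol barrier at B3LYP-D3(BJ)/def2-SVP in the gas phase, in electronic energy, above the complex of the two partners, with a 20.4 kcal/mol barrier at ωB97M-V/def2-TZVP//B3LYP-D3(BJ)/def2-SVP in the gas phase, in electronic energy, above the complex of the two partners right beside it. The path has a single stage.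

The pairs N2 with C6 and N5 with C7 come back into view on the other side of the barrier. For them, the point at 98% of the stretch of the path in which the bonds change has an electronic energy at B3LYP-D3(BJ)/def2-SVP in the gas phase of 13.4 kcal/mol below the complex of the two partners, with 1.51 Å for N2-C6 (bond order 0.92), 1.61 Å for N5-C7 (0.91). At 98% of that stretch the path is not yet at its end: the energy there lies 5.6 kcal/mol above the minimum at the product end of the path. The calculation gives a -19.0 kcal/mol reaction energy at B3LYP-D3(BJ)/def2-SVP in the gas phase, in electronic energy, between the minima at the two ends of the path.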